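`[CH:3]#[N+:2][S-:7].COC[C:9](c1ncco1)=[O:1]`

What does a difluoromethyl group in place of the hydrogen on C3 do to the barrier and the transition state of this ring-forming step?

The one change is the group on C3: hydrogen in one member, difluoromethyl in the other. The hydrogen member is drawn as `[CH:3]#[N+:2][S-:7].COC[C:9](c1ncco1)=[O:1]>>COC[C@:9]1(c2ncco2)[S:7][N:2]=[CH:3][O:1]1` and the difluoromethyl member as `FC(F)[C:3]#[N+:2][S-:7].COC[C:9](c1ncco1)=[O:1]>>COC[C@@:9]1(c2ncco2)[S:7][N:2]=[C:3](C(F)F)[O:1]1`. The partner common to both is `COC[C:9](=[O:1])c1ncco1`, whose C9 bears the carbonyl oxygen O1, an oxazole ring and a methoxymethyl group. The other partner is a chain of three atoms, C3, N2 and S7, with a formal positive charge on N2 and a formal negative charge on S7.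

Two bonds form in this step, C3-O1 and S7-C9. O1-C9 drops to a single bond, and C3-N2 goes from triple to double as drawn. The product holds a new five-membered ring. The varied group therefore sits directly on a reacting atom, one that gains a bond.

How high is the barrier in each member, what does each transition state look like, and where does each step end? Take the barrier now. Energies are given in electronic energy at ωB97M-V/def2-TZVP//B3LYP-D3(BJ)/def2-SVP in the gas phase, unless something else is named, and a barrier is counted from the separated molecules. In the calculation, going from the hydrogen member to the difluoromethyl member lowers the barrier in electronic energy above the separated molecules at ωB97M-V/def2-TZVP//B3LYP-D3(BJ)/def2-SVP in the gas phase by 2.8 kcal/mol, from 6.5 kcal/mol to 3.7 kcal/mol.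

Next come the transition states. By bond order is meant the Wiberg bond order in the IAO basis, by charge the IAO charge, at B3LYP-D3(BJ)/def2-SVP. For the position on the path, the transition state is early in both members.

The new bond at the changed atom is C3-O1, and the other new bond is S7-C9, at the opposite end of the chain. How long is each of them, and what charges do O1 and C9 of the common partner carry? The optimised structures answer together: the two members are about the same in the C3-O1 distance, the S7-C9 distance, the charge on O1 and the charge on C9, all at the transition state.

What charge sits on C3 itself? The charge on C3 at the transition state of the hydrogen member, 0.08 e, is more negative than that at the transition state of the difluoromethyl member, 0.19 e.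

S7 stands two bonds from C3, through N2. What charge does it carry? The charge on S7 at the transition state of the hydrogen member, 0.04 e, is more negative than that at the transition state of the difluoromethyl member, 0.07 e.

Where does each step end? The reaction energy in electronic energy between the separate, relaxed molecules of the two sides at ωB97M-V/def2-TZVP//B3LYP-D3(BJ)/def2-SVP in the gas phase for the hydrogen member, -40.3 kcal/mol, is higher than that for the difluoromethyl member, -45.2 kcal/mol.

And the barrier at the level of the geometries? The barrier in electronic energy above the separated molecules at B3LYP-D3(BJ)/def2-SVP in the gas phase for the difluoromethyl member, 0.3 kcal/mol, is lower than that for the hydrogen member, 2.9 kcal/mol.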